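`CCOc1cccc([C:4]2=[CH:6][C:1](=[O:2])[C:7](=[O:8])[O:3]2)c1`

Two bonds have to be broken, O3-C7 and C7-C1, and none has to be made between atoms that are not already joined: `CCOc1cccc([C:4]2=[CH:6][C:1](=[O:2])[C:7](=[O:8])[O:3]2)c1>>CCOc1cccc([C:4]([CH:6]=[C:1]=[O:2])=[O:3])c1.[C-:7]#[O+:8]`. As drawn, from left to right, this step is a loss of carbon monoxide from a furan-2,3-dione to an alpha-oxoketene.

Start with the reactant, `CCOc1cccc([C:4]2=[CH:6][C:1](=[O:2])[C:7](=[O:8])[O:3]2)c1`. Its ring has five atoms, read round from the ring oxygen as O3, C4, C6, C1 and C7: four carbons and one oxygen. O3 has two single bonds, one to C4 and one to C7. C4 is joined to C6 by a double bond and carries the aryl group, a benzene ring with an ethoxy group meta to the point of attachment. C6 bears one hydrogen beyond its two ring neighbours. C1 is a ketone carbon, with O2 as its carbonyl oxygen and with C6 and C7 as its neighbours. C7 is the carbonyl carbon of the ring ester: it holds O8 by a double bond, and its other two bonds go to O3 and C1. C1 and C7 are therefore adjacent carbonyl carbons.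

Both bonds that break end at C7. O3-C7 breaks and C7-C1 breaks, which opens the ring and releases C7 and O8 as one unit. C7-O8 rises to the triple bond of carbon monoxide, `[C-]#[O+]`. In the open-chain product, `CCOc1cccc([C:4](=[O:3])[CH:6]=[C:1]=[O:2])c1`, O3-C4 rises to a double bond, giving a new ketone at C4 beside the aryl group. C6-C4 drops to a single bond and C1-C6 rises to a double bond, with C6 keeping its hydrogen. C1 now bears C6 and O2 and nothing else: it is the ketene carbon.

Geometries from B3LYP-D3(BJ)/def2-SVP; on them electronic energies in the gas phase, barriers from the reactant at its lowest located minimum. This step's barrier is 31.0 kcal/mol at M06-2X/def2-TZVP and 29.8 kcal/mol at ωB97M-V/def2-TZVP: it moves by -1.2 kcal/mol. Eight of ten of the 219 steps of its class computed alike show a move between -1.5 kcal/mol and -0.4 kcal/mol, with a median of -1.0 kcal/mol: this step lies inside that span. A next step of this class computed alike: its barrier at M06-2X/def2-TZVP plus the class's median, give or take 0.6 kcal/mol, is what to expect at ωB97M-V/def2-TZVP: it held in eight of ten or more of these steps. For this step too the sum came within the allowance: 30.0 kcal/mol, 0.2 kcal/mol from its barrier at ωB97M-V/def2-TZVP.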